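The forecaster's first thought on seeing `COc1cc(-n2c(=O)[nH]c3cnc(-c4cc(F)[c:5](OC)[cH:7][cH:8]4)cc32)cc(OC)c1OC.[CH3:2]>>COc1cc(-n2c(=O)[nH]c3cnc(C4=CC(F)=[C:5](OC)[C@@H:7]([CH3:2])[CH:8]4)cc32)cc(OC)c1OC` was that one ring would give up its aromatic character in exchange for a new carbon-carbon bond.

As drawn, the step is an addition of a small carbon radical to a carbon of a six-membered aromatic ring.

What do the structures hold? The new bond is C7-C2. C2 is the carbon of the methyl radical, and C7 is a ring carbon bearing hydrogen, with C5 on one side and C8 on the other. C5 carries a methoxy group, and the fluorine stands on the next ring carbon. The same ring is joined by a single bond to a pyridine ring, which is fused to a five-membered cyclic urea with a trimethoxyphenyl group on its nitrogen. In the product as drawn, C7 bears hydrogen and the methyl group, C8 carries the unpaired electron, and C5 is double-bonded to the carbon bearing fluorine.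

How high should the barrier be? The forecaster reasoned that the methyl radical was nearly neutral in polarity, so polar effects of the substituents should be modest. It thought the methoxy group on C5 would give only a small stabilisation through its lone pair. The forecaster judged that the electronic barrier should lie close to that for a methyl radical meeting a simple arene. Bringing two separate species together at a standard state should then add a free-energy cost in translational and rotational entropy. The forecaster concluded its barrier from these two terms.

How long should the forming bond be? The forecaster pictured an early transition state for this addition. The ring should pucker only slightly at C7, and the methyl group should only begin to pyramidalize. The forming C7-C2 bond should therefore remain long.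

Now the energies. Geometries and energies come from OrbMol v2, a neural network potential. As for the convention, gas-phase free energy (298 K, 1 atm, low modes after Grimme) is meant, and barriers count from the separated molecules, save where noted.

How high is the climb? The step has a barrier of 21.0 kcal/mol. The blind forecast of 18.0 kcal/mol for the barrier lies 3.0 kcal/mol under the calculated value. The step as a whole comes with a -0.9 kcal/mol reaction energy, between the separate, relaxed molecules of the two sides. Only one starting conformer was followed.

What do the two ring bonds at C7 look like? The calculation shows a C7-C8 distance of 1.39 Å at the reactant end of the path, a C7-C8 distance of 1.42 Å at the transition state and a C7-C8 distance of 1.50 Å at the product end of the path. The other neighbour of C7 gives a C5-C7 distance of 1.39 Å at the reactant end of the path, a C5-C7 distance of 1.42 Å at the transition state and a C5-C7 distance of 1.50 Å at the product end of the path.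

That leaves the new bond. The optimised structures have a C7-C2 distance of 1.55 Å at the product end of the path and a C7-C2 distance of 2.15 Å at the transition state. The forecast of 2.30 Å for C7-C2 is 0.15 Å longer than the calculated value. The potential's training target was ωB97M-V/def2-TZVPD, which it reproduces approximately. The numbers include one correction fitted to DFT on like steps: the energy of the separated reactants was raised by four tenths of a kcal/mol.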